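When the two molecules of this step join, does one new bond run ahead of the other? The step as drawn is `C[CH:1]=[N+:5]=[N-:9].C[C:4](C1CC1)=[S:2]>>C[C@H:1]1[N:5]=[N:9][C@:4](C)(C2CC2)[S:2]1`. As drawn, from left to right, this step is a 1,3-dipolar cycloaddition of a diazo compound to a thiocarbonyl group. Partner A is `C[CH:1]=[N+:5]=[N-:9]`, which bears C1, N5 and N9, and partner B is `C[C:4](=[S:2])C1CC1`, which bears S2 and C4.

C1 carries a methyl group and a hydrogen and is doubly bonded to N5, which bears the formal positive charge, while terminal N9 bears the formal negative charge. C4 carries a methyl group and a cyclopropyl group and is doubly bonded to S2. Two bonds form, C1-S2 and N9-C4, and the product ring holds five atoms: C1, N5, N9, C4 and S2. C1-N5 drops to a single bond, and S2-C4 drops to a single bond. Each new bond joins an end of partner A to an end of partner B. Do the two new bonds take shape in one motion, or does an intermediate lie between them? How far has each come at the saddle point, and which partner passes electrons to the other?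

In the optimised transition state the reacting atoms form a ring of five atoms, with lengths of 2.49 Å for C1-S2 and 2.22 Å for N9-C4 at the transition state. The product end of the path has C1-S2 at 1.84 Å at the product end of the path and N9-C4 at 1.49 Å. For a measure of progress, the bond orders are of Wiberg's kind, in the IAO basis and the charges are IAO charges, at B3LYP-D3(BJ)/def2-SVP. The two new contacts show a bond order of 0.31 for C1-S2 at the transition state and a bond order of 0.31 for N9-C4. Around the same ring, the transition state has a bond order of 1.34 for C1-N5, a bond order of 1.50 for S2-C4 and a bond order of 2.25 for N5-N9. C1-S2 has made 31% of its change in bond order, and N9-C4 has made 30% of its change in bond order. At the transition state, C1-S2 and N9-C4 are about equally far along, and along the path C1-S2 and N9-C4 change together. The path has a single stage, and the saddle point is early.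

Does charge flow across the new contacts, and in which direction? Partner A has given up 0.17 e of charge at the transition state, and partner B has taken up 0.17 e of charge at the transition state. The frontier orbitals of the separate partners bear on the same question: the gap from the HOMO of partner B to the LUMO of partner A at B3LYP-D3(BJ)/def2-SVP, 4.6 eV, is larger than the gap from the HOMO of partner A to the LUMO of partner B at B3LYP-D3(BJ)/def2-SVP, 3.9 eV.

How high is the barrier? For the energies, what follows is electronic energy at ωB97X-D/def2-TZVP on geometries from B3LYP-D3(BJ)/def2-SVP in the gas phase wherever nothing else is named, with each barrier counted from the separated molecules. The climb to the saddle point comes out as a 6.9 kcal/mol barrier in electronic energy above the separated molecules at ωB97X-D/def2-TZVP//B3LYP-D3(BJ)/def2-SVP in the gas phase. What does it cost to bend each partner into shape? The electronic distortion energy of partner A at B3LYP-D3(BJ)/def2-SVP in the gas phase, 13.7 kcal/mol, is larger than that of partner B, 5.3 kcal/mol. The two bent partners then meet with an electronic interaction energy of -18.1 kcal/mol between the two distorted partners at the transition state at B3LYP-D3(BJ)/def2-SVP in the gas phase. Where does the step end? The path closes with a reaction energy of -32.0 kcal/mol in electronic energy between the separate, relaxed molecules of the two sides at ωB97X-D/def2-TZVP//B3LYP-D3(BJ)/def2-SVP in the gas phase.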